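`CO[C:6]1=[C:5](OC)[C@H:2](c2ccoc2)[C:1]1=O`

Bonds C1-C2, C1-C6, C5-C2 and C6-C5 are the ones to ask about in `CO[C:6]1=[C:5](OC)[C@H:2](c2ccoc2)[C:1]1=O>>CO[C:6](/[C:5](OC)=[CH:2]\c1ccoc1)=[C:1]=O`.

The step drawn here, read from left to right, is an electrocyclic ring opening of a cyclobutenone to a vinylketene.

What is the molecule on the left? It is a four-membered ring of C1, C2, C5 and C6. C1 is the ketone carbon of that ring, with a double bond to its oxygen. C6 and C5 share the ring's carbon-carbon double bond, and each of them bears a methoxy group. C2 is a stereocentre, carrying one hydrogen and a furan ring.

What is the molecule on the right? It is an open chain with no four-membered ring. One end of the chain is the ketene unit, made up of C6, C1 and the oxygen on C1. C2 stands at the other end as an alkene carbon, and it is a stereocentre no longer. The new alkene is drawn with the furan ring and C6 cis to each other.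

Which bonds are gone and which are new? C1-C2 breaks, and the ring is open. No two atoms that stood apart on the left become bonded on the right. C1-C6 rises to a double bond. C5-C2 rises to a double bond. C6-C5 drops to a single bond.

Electronic energies in the gas phase are used throughout; the geometries come from B3LYP-D3(BJ)/def2-SVP and stay the same at both levels; each reaction energy is taken between the minima at the two ends of the path.

At B3LYP-D3(BJ)/def2-SVP this step's reaction energy is 15.4 kcal/mol; at B3LYP-D3(BJ)/def2-TZVP it is 13.3 kcal/mol: a shift of -2.1 kcal/mol.

Within the class, over 127 counted steps, the median shift is -1.7 kcal/mol, with eight of ten between -2.2 kcal/mol and -1.0 kcal/mol; this step is among those counted and lies inside that span.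

As to a further step of the class, the class's rule gives its reaction energy at B3LYP-D3(BJ)/def2-TZVP as the one at B3LYP-D3(BJ)/def2-SVP less 1.7 kcal/mol, with a margin of 0.7 kcal/mol (how far the span above reaches from its median); what the margin covers is the shift's spread among the counted steps, not the error of either level.

Worked on this step, 15.4 kcal/mol less 1.7 kcal/mol makes 13.7 kcal/mol; the calculation at B3LYP-D3(BJ)/def2-TZVP has 13.3 kcal/mol, a gap of 0.4 kcal/mol, inside the margin.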